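The forecaster thought at once of a strong, nonpolar bond of an alkane that has to be torn apart, and it reasoned that this cost should make the barrier very high. The forecaster pictured the step as a group transfer in which carbon and hydrogen of the alkane add to the two termini of a four-carbon unit. Against the cost of the broken bond, the forecaster argued that bonding at the central allenic carbon should give a product considerably more stable than the reactants, and that this should pull the barrier down somewhat. The forecaster inferred that the new carbon-carbon bond would be moderately advanced at the saddle point, and it expected the breaking bond to hydrogen to be stretched. With a strongly favourable reaction energy set against a very strong bond to break, the forecaster judged that the transition state would be central.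

What the drawn structures themselves show is soon told. The reactants are `C[CH3:2]` and `C=[C:4]=[CH:3][CH:9]=[CH2:8]`, and the product is the single molecule `C=[C:4](/[CH:3]=[CH:9]\[CH3:8])[CH2:2]C`. C2-H2 breaks, C8-H2 forms and C2-C4 forms. C4-C3 drops to a single bond, C3-C9 rises to a double bond, and C8-C9 drops to a single bond. The reacting atoms C2, H2, C8, C9, C3 and C4 make up a ring of six atoms at the transition state.

The geometry of that ring comes next. The calculation gives lengths of 1.31 Å for C8-H2 and 2.41 Å for C2-C4 and 1.49 Å for C2-H2 at the transition state. For what follows, bond orders are Wiberg bond orders in the IAO basis and charges are IAO charges, at B3LYP-D3(BJ)/def2-SVP on the data set's geometries. At the saddle point the calculation gives a bond order of 0.53 for C8-H2 at the transition state, a bond order of 0.35 for C2-C4 and a bond order of 0.39 for C2-H2. The three bonds of the carbon chain are described by a bond order of 1.48 for C4-C3, a bond order of 1.42 for C3-C9 and a bond order of 1.33 for C8-C9. On how far each of the two bonds to hydrogen has come: C2-H2 has made 60% of its change in bond order, and C8-H2 has made 56% of its change in bond order. For the carbon-carbon bond, C2-C4 has made 35% of its change in bond order. The calculation adds that on average the three forming and breaking bonds stand at 50% of their change in bond order.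

The energies need their convention stated: barriers are counted from the separate reactants, each as the data set optimised it on its own; unless something else is named they are given in electronic energy, in the gas phase, at B3LYP-D3/TZVP. The energies are the RGD1 data set's own, at B3LYP-D3/TZVP; the set assigned the saddle point to this reaction with a trained classifier and reports no path followed from it at a DFT level; bond orders and charges are ours, at B3LYP-D3(BJ)/def2-SVP on the data set's geometries. For the forward direction the calculation gives a 56.1 kcal/mol barrier in electronic energy at B3LYP-D3/TZVP in the gas phase (above the separate reactants, each as the data set optimised it on its own). Between the two sides it gives a reaction energy of -28.0 kcal/mol in electronic energy at B3LYP-D3/TZVP in the gas phase (between the molecules of the two sides, each as the data set optimised it on its own). For the back reaction it gives a reverse barrier of 84.1 kcal/mol in electronic energy at B3LYP-D3/TZVP in the gas phase (above the product as the data set optimised it on its own).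

The verdicts can now be given item by item. On the height of the barrier, the blind forecast of 45.0 kcal/mol for the barrier in electronic energy at B3LYP-D3/TZVP in the gas phase (above the separate reactants, each as the data set optimised it on its own) came out 11.1 kcal/mol too low. On the new carbon-carbon bond, the blind forecast of 2.20 Å for C2-C4 at the transition state came out 0.21 Å too short. On the breaking bond to hydrogen, the forecast of 1.40 Å for C2-H2 came out 0.09 Å too short, which counts as a hit. On the look of the saddle point, the blind forecast that the transition state would be central holds: the transition state is central.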